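Which groups sit on the reacting atoms of `FC(F)[CH2:8][OH:7].Fc1cc(F)cc(C[CH:9]=[O:3])c1>>FC(F)[CH:8]=[O:7].Fc1cc(F)cc(C[CH2:9][OH:3])c1`? C8 carries the hydroxyl oxygen O7 with its H7, the hydrogen H8 and a difluoromethyl group. C9 is the carbon of an aldehyde group with O3, and its neighbour is a methylene group joined to a difluorophenyl ring.

As drawn, from left to right, this step is an uncatalysed transfer of two hydrogens from an alcohol to a carbonyl group.

Which bonds change? H8-C8 and O7-H7 break, H8-C9 and H7-O3 form, C8-O7 rises to a double bond and C9-O3 drops to a single bond.

What should all this cost? The forecaster reasoned that no metal or acid would polarise the carbonyl group. It reasoned that the carbonyl at C9 would have to bend while H8 bridged two carbons and H7 bridged two oxygens. The forecaster expected all of this to be paid for at once. The forecaster judged that the two fluorines would destabilise the aldehyde formed at C8. It judged the difluorophenyl ring too remote to matter. The step should therefore turn an ordinary aldehyde into a fluorine-destabilised one, and the forecaster concluded that the reaction would run uphill. The forecaster reasoned that this uphill balance would push the transition structure toward the products and add to the barrier.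

How high does the saddle point lie? The level is ωB97M-V/def2-TZVP//B3LYP-D3(BJ)/def2-SVP in the gas phase, the energies are given in electronic energy and a barrier is counted from the separated molecules, unless something else is named. The calculation finds a barrier of 31.0 kcal/mol in electronic energy above the separated molecules at ωB97M-V/def2-TZVP//B3LYP-D3(BJ)/def2-SVP in the gas phase. The blind forecast of 42.0 kcal/mol for the barrier in electronic energy above the separated molecules at ωB97M-V/def2-TZVP//B3LYP-D3(BJ)/def2-SVP in the gas phase lies 11.0 kcal/mol over the calculated value.

What happens to that figure under other kinds of energy? Zero-point energy is the vibrational energy that a molecule keeps even at absolute zero. With this term the climb comes out as a barrier of 28.2 kcal/mol in electronic energy with zero-point energy above the separated molecules at ωB97M-V/def2-TZVP//B3LYP-D3(BJ)/def2-SVP in the gas phase. Enthalpy brings a barrier of 27.6 kcal/mol in enthalpy above the separated molecules at ωB97M-V/def2-TZVP//B3LYP-D3(BJ)/def2-SVP in the gas phase. The harmonic treatment of free energy gives a barrier of 40.7 kcal/mol in free energy (harmonic, 1 atm) above the separated molecules at ωB97M-V/def2-TZVP//B3LYP-D3(BJ)/def2-SVP in the gas phase. Low modes after Grimme bring a barrier of 42.2 kcal/mol in free energy (low modes after Grimme, 1 atm) above the separated molecules at ωB97M-V/def2-TZVP//B3LYP-D3(BJ)/def2-SVP in the gas phase. The standard state comes next, and the harmonic treatment now gives a barrier of 38.8 kcal/mol in free energy (harmonic, 1 M) above the separated molecules at ωB97M-V/def2-TZVP//B3LYP-D3(BJ)/def2-SVP in the gas phase. With low modes after Grimme the same standard state brings a barrier of 40.3 kcal/mol in free energy (low modes after Grimme, 1 M) above the separated molecules at ωB97M-V/def2-TZVP//B3LYP-D3(BJ)/def2-SVP in the gas phase.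

Where does the count start? The minimum at the reactant end of the path, the complex of the two partners, is a starting point of its own. From there the climb comes out as a barrier of 39.6 kcal/mol in electronic energy above the complex of the two partners at ωB97M-V/def2-TZVP//B3LYP-D3(BJ)/def2-SVP in the gas phase. The same start yields a barrier of 35.9 kcal/mol in free energy (low modes after Grimme, 1 M) above the complex of the two partners at ωB97M-V/def2-TZVP//B3LYP-D3(BJ)/def2-SVP in the gas phase. Counted from the complex of the two partners the barrier in electronic energy at B3LYP-D3(BJ)/def2-SVP in the gas phase is 12.6 kcal/mol higher than counted from the separated molecules. The depth of the complex is no sharp number here: in a double-zeta basis close partners borrow each other's basis functions, and that lowers both the complex and the transition state by a few kcal/mol against the separated molecules.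

Where does the step lead? On the balance between the two sides, the blind forecast of 6.0 kcal/mol for the reaction energy in electronic energy between the separate, relaxed molecules of the two sides at ωB97M-V/def2-TZVP//B3LYP-D3(BJ)/def2-SVP in the gas phase lies 0.1 kcal/mol under the calculated value and counts as a hit. The step has a 6.1 kcal/mol reaction energy in electronic energy between the separate, relaxed molecules of the two sides at ωB97M-V/def2-TZVP//B3LYP-D3(BJ)/def2-SVP in the gas phase. The path has a 12.1 kcal/mol reaction energy in electronic energy between the minima at the two ends of the path at ωB97M-V/def2-TZVP//B3LYP-D3(BJ)/def2-SVP in the gas phase. The same minima carry a 12.9 kcal/mol reaction energy in electronic energy between the minima at the two ends of the path at B3LYP-D3(BJ)/def2-SVP in the gas phase.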